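`C[C:3]1=[N+:6]([O-:7])CCC1.FC(F)(F)[C:5]#[N:1]`

Start with the ring of five atoms in which the bonds change, C3, N6, O7, C5 and N1, and read it off the step as drawn: `C[C:3]1=[N+:6]([O-:7])CCC1.FC(F)(F)[C:5]#[N:1]>>C[C@@:3]12CCC[N:6]1[O:7][C:5](C(F)(F)F)=[N:1]2`. The step drawn here, read from left to right, is a 1,3-dipolar cycloaddition of a nitrone to a nitrile. Partner A is `C[C:3]1=[N+:6]([O-:7])CCC1`, which bears C3, N6 and O7, and partner B is `[N:1]#[C:5]C(F)(F)F`, which bears N1 and C5.

Now look at what you have on the left. C3 carries a methyl group and sits in a five-membered ring with N6 and three methylene groups. N6 bears the formal positive charge, and O7 bears the formal negative charge. On the other molecule, C5 carries the trifluoromethyl group and is triply bonded to N1.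

What has to change? Two bonds form, C3-N1 and O7-C5. C3-N6 is a double bond on the left and a single bond on the right. N1-C5 is a triple bond on the left and a double bond on the right. N6-O7 is drawn single on both sides. That leaves you with some open questions. How long are the new bonds at the transition state? How far has each one come? Which partner gives electrons, and what does it cost to bend each partner into shape?

Take the lengths. The optimised saddle point has lengths of 2.19 Å for C3-N1 and 1.74 Å for O7-C5 at the transition state. Set beside these are C3-N1 at 1.47 Å at the product end of the path and O7-C5 at 1.34 Å.

Next, the progress of each bond. Charges are IAO charges and bond orders are Wiberg bond orders in the IAO basis, at B3LYP-D3(BJ)/def2-SVP. So how far have they come? C3-N1 has covered 29% of the way to its product bond order at the transition state, and O7-C5 has covered 46% of the way to its product bond order. In absolute terms, the bond order of O7-C5 at the transition state, 0.52, is larger than that of C3-N1, 0.30. And the bonds already present in the ring? The same structure has a C3-N6 bond order of 1.38 at the transition state, an N1-C5 bond order of 2.39 and an N6-O7 bond order of 1.11. Where does that place the saddle point on the path? On average the two forming bonds stand at 37% of their change in bond order, and this is an early transition state. How many stages are there? The path has a single stage.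

Now for the electrons: which way do they go? Partner A has given up 0.24 e of charge at the transition state, and partner B has taken up 0.24 e of charge at the transition state. What about the frontier orbitals, then? How do the two possible pairings compare? The gap from the HOMO of partner B to the LUMO of partner A at B3LYP-D3(BJ)/def2-SVP, 10.5 eV, is larger than the gap from the HOMO of partner A to the LUMO of partner B at B3LYP-D3(BJ)/def2-SVP, 4.6 eV.

Let us turn to energies, and here is the convention: the level is ωB97M-V/def2-TZVP//B3LYP-D3(BJ)/def2-SVP in the gas phase and the energies are given in electronic energy, unless something else is named; a barrier is counted from the separated molecules. What does the bending cost you? The calculation finds that the electronic distortion energy of partner B at B3LYP-D3(BJ)/def2-SVP in the gas phase, 11.6 kcal/mol, is smaller than that of partner A, 20.9 kcal/mol. Against that cost stands an electronic interaction energy of -31.7 kcal/mol between the two distorted partners at the transition state at B3LYP-D3(BJ)/def2-SVP in the gas phase.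

How high is the barrier? As computed, on the geometries optimised at B3LYP-D3(BJ)/def2-SVP, the saddle point's and those of the minima on both sides, the barrier in electronic energy above the separated molecules in the gas phase comes to 5.4 kcal/mol at B3LYP-D3(BJ)/def2-TZVP, 3.8 kcal/mol at M06-2X/def2-TZVP and 2.5 kcal/mol at ωB97M-V/def2-TZVP.

And where does the step end? The calculation gives a reaction energy of -34.0 kcal/mol in electronic energy between the separate, relaxed molecules of the two sides at ωB97M-V/def2-TZVP//B3LYP-D3(BJ)/def2-SVP in the gas phase.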